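Trimethylsilyl member: `C[Si](C)(C)[C:7]1=[C:5](C#N)[C:6](=[O:8])[C:9](=[O:2])[O:3]1>>C[Si](C)(C)[C:7]([C:5](C#N)=[C:6]=[O:8])=[O:3].[C-:9]#[O+:2]`. Propyl member: `CCC[C:7]1=[C:5](C#N)[C:6](=[O:8])[C:9](=[O:2])[O:3]1>>CCC[C:7]([C:5](C#N)=[C:6]=[O:8])=[O:3].[C-:9]#[O+:2]`.

Each of the two reactions drawn here, read from left to right, is a loss of carbon monoxide from a furan-2,3-dione to an alpha-oxoketene.

One change separates the two drawings: the group on C7. In the trimethylsilyl member, silicon is bonded straight to C7; in the propyl member, the end carbon of a three-carbon chain is. Each reactant is a five-membered ring with one oxygen in it. Going round the ring: O3, C7, C5, C6, C9, and back to O3. C7 and C5 share the ring double bond, C5 carries a cyano group, C6 is double-bonded to O8, and C9 is double-bonded to O2.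

The bond changes are the same in both members. Two bonds break, O3-C9 and C9-C6, and no bond forms between atoms that were apart. Both broken bonds are on C9, which leaves the ring with O2 as carbon monoxide. O3-C7 rises to a double bond, C5-C7 drops to a single bond, and C6-C5 rises to a double bond. C9-O2 ends as the triple bond of carbon monoxide.

The varied group is on a ring atom that keeps all its neighbours, and that atom, C7, is bonded directly to O3, one end of a breaking bond. The second product is an open chain: C7 is a carbonyl carbon bearing the varied group, and C5 carries the cyano group and is part of the ketene unit with C6 and O8.

Each structure is the one optimised at B3LYP-D3(BJ)/def2-SVP, whatever the level of its energy; the barriers are given in electronic energy, in the gas phase; which barrier is the lower is said only for gaps over 1.0 kcal/mol; a barrier means, for both members, the height above the reactant at its lowest located minimum.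

At B3LYP-D3(BJ)/def2-SVP, the trimethylsilyl member has a barrier of 30.1 kcal/mol and the propyl member one of 28.5 kcal/mol: the propyl member has the lower barrier, by 1.6 kcal/mol.

The barriers at ωB97M-V/def2-TZVP are 29.5 kcal/mol for the trimethylsilyl member and 27.0 kcal/mol for the propyl member; between the two lies a gap of 2.5 kcal/mol, the propyl member being the lower.

Set against B3LYP-D3(BJ)/def2-SVP, ωB97M-V/def2-TZVP moves the trimethylsilyl member's barrier by -0.6 kcal/mol and the propyl member's by -1.5 kcal/mol: the gap (the propyl member's barrier less the trimethylsilyl member's) goes from -1.6 kcal/mol to -2.5 kcal/mol and so moves by 0.9 kcal/mol.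

For the 365 pairs counted in this class, which 258 reactions make up, the median size of a barrier's move is 0.7 kcal/mol, that of a gap's move 0.5 kcal/mol; 1.8 kcal/mol or less is the move of eight gaps in ten; counted over the 208 pairs whose gap is called at B3LYP-D3(BJ)/def2-SVP: the same order at ωB97M-V/def2-TZVP in 181, the other order in 2, too close to call in 25; this pair is among those counted.

Should a further pair of this class come up, the gap at ωB97M-V/def2-TZVP is usually found within 1.8 kcal/mol of the gap at B3LYP-D3(BJ)/def2-SVP; a single barrier moves further, though by less than twice as much: 0.7 kcal/mol in the median against 0.5 kcal/mol; these numbers are on the change of level alone, not on how true either level is.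

The gap of this pair moves by 0.9 kcal/mol, which lies within the 1.8 kcal/mol that covers eight cases of ten; the pair's order holds: the propyl member has the lower barrier at B3LYP-D3(BJ)/def2-SVP and at ωB97M-V/def2-TZVP.

How often such an estimate holds was counted on some computed cases of the class; for further cases it may hold less often.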